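`C[Si](C)(C)[N:2]=[N+:1]=[N-:4].c1coc(C[C:7]#[CH:9])n1>>C[Si](C)(C)[n:2]1[n:1][n:4][cH:9][c:7]1Cc1ncco1`

`C[Si](C)(C)[N:2]=[N+:1]=[N-:4].COCC[C:7]#[CH:9]>>COCC[c:7]1[n:2]([Si](C)(C)C)[n:1][n:4][cH:9]1`

The two reactions drawn here belong to one class: read from left to right, each is a 1,3-dipolar cycloaddition of an azide to an alkyne.

Same in both: the azide is trimethylsilyl azide, with silicon on N2 and the nitrogen chain running N2, N1, N4, formal plus on N1 and formal minus on N4. Same too: the alkyne end, a terminal triple bond C7-C9, with hydrogen on C9 and a carbon chain on C7. In the oxazol-2-yl member and the methoxymethyl member alike, two bonds form: N2-C7 and N4-C9. No drawn bond breaks. N2-N1, N1-N4 and C7-C9 stay in place as bonds of the new ring, which runs N2, N1, N4, C9, C7.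

The one change sits off the reacting atoms. C7 carries a methylene carbon in both alkynes, and that methylene carries the changed group, whose attached atom is two bonds from C7. In the oxazol-2-yl member the group is an oxazole ring, with one oxygen and one nitrogen, attached through the carbon between those two. In the methoxymethyl member it is a second methylene bearing a methoxy oxygen.

Each product is a triazole, a ring of five atoms, three of them nitrogen. The trimethylsilyl group stays on N2, hydrogen stays on C9, and the side chain stays on C7, right beside N2, with its group untouched.

A gap is called only where it is larger than 1.0 kcal/mol; electronic energy and the gas phase apply to every barrier here; the two barriers have the same kind of zero: the separated molecules; the energies at both levels rest on the geometries optimised at B3LYP-D3(BJ)/def2-SVP.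

The oxazol-2-yl member comes to a barrier of 12.6 kcal/mol at B3LYP-D3(BJ)/def2-SVP, the methoxymethyl member to one of 16.4 kcal/mol; between the two lies a gap of 3.8 kcal/mol, the oxazol-2-yl member being the lower.

At B3LYP-D3(BJ)/def2-TZVP the barrier is 17.8 kcal/mol for the oxazol-2-yl member and 21.5 kcal/mol for the methoxymethyl member; between the two lies a gap of 3.7 kcal/mol, the oxazol-2-yl member being the lower.

Between B3LYP-D3(BJ)/def2-SVP and B3LYP-D3(BJ)/def2-TZVP the two barriers move by +5.2 kcal/mol (the oxazol-2-yl member) and +5.1 kcal/mol (the methoxymethyl member); the methoxymethyl member's barrier less the oxazol-2-yl member's makes a gap of +3.8 kcal/mol before the change and of +3.7 kcal/mol after, a move of 0.1 kcal/mol.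

For the 697 pairs counted in this class, which 504 reactions make up, the same change of level moves a barrier by 3.9 kcal/mol in the median and a pair's gap by 0.3 kcal/mol, sizes without sign; eight of ten gaps move by 0.7 kcal/mol or less; the order that is called at B3LYP-D3(BJ)/def2-SVP, in 370 pairs, stands at B3LYP-D3(BJ)/def2-TZVP in 296, is turned round in 1 and is too close to call in 73; this pair is one of those counted.

Where a further pair of the class comes in, carry the gap over from B3LYP-D3(BJ)/def2-SVP to B3LYP-D3(BJ)/def2-TZVP unchanged and allow 0.7 kcal/mol, which covers eight cases of ten; against a gap's 0.3 kcal/mol, a barrier's own median move is 3.9 kcal/mol: twice as much or more; these numbers leave aside how near either level comes to the truth.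

The gap of this pair moves by 0.1 kcal/mol, which lies within the 0.7 kcal/mol that covers eight cases of ten; the order of the two holds, with the oxazol-2-yl member the lower at B3LYP-D3(BJ)/def2-SVP as at B3LYP-D3(BJ)/def2-TZVP.

How often such an estimate holds was counted on some computed cases of the class; for further cases it may hold less often.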